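I start with what is drawn: `FC(F)[C:1]#[N+:8][S-:9].FC(F)(F)[C:2]#[CH:3]>>FC(F)[c:1]1[n:8][s:9][cH:3][c:2]1C(F)(F)F`. A difluoromethyl group sits on C1, and C1 is triply bonded to N8. S9 stands at the end of that chain. N8 bears the formal positive charge and S9 the formal negative one. On the other partner, a trifluoromethyl group sits on C2. C3 carries a hydrogen and nothing else.

As drawn, from left to right, this step is a 1,3-dipolar cycloaddition of a nitrile sulfide to an alkyne.

Two bonds must form: C1-C2 and S9-C3. The drawn product has a five-membered ring.

Now the expectations from the structures. The forecaster reasoned that the trifluoromethyl group would make the alkyne electron-poor. It thought the difluoromethyl group would have a small net effect on the barrier. A reactive dipole meeting an activated alkyne should face a low barrier. The forecaster judged the nitrile sulfide to be a fragile, high-energy dipole. It judged the product ring to be a stable one. The reaction energy should therefore be very large and negative.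

I need a scale before I commit to anything. What follows is electronic energy at ωB97M-V/def2-TZVP on geometries from B3LYP-D3(BJ)/def2-SVP in the gas phase wherever nothing else is named, with each barrier counted from the separated molecules.

I take the bare saddle point height. The calculation gives a barrier of 5.3 kcal/mol in electronic energy above the separated molecules at ωB97M-V/def2-TZVP//B3LYP-D3(BJ)/def2-SVP in the gas phase.

On that height, the blind forecast of 11.0 kcal/mol for the barrier in electronic energy above the separated molecules at ωB97M-V/def2-TZVP//B3LYP-D3(BJ)/def2-SVP in the gas phase came out 5.7 kcal/mol too high.

I go through the kinds of energy one at a time. The next rung is a barrier of 6.0 kcal/mol in electronic energy with zero-point energy above the separated molecules at ωB97M-V/def2-TZVP//B3LYP-D3(BJ)/def2-SVP in the gas phase.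

Then comes a barrier of 5.7 kcal/mol in enthalpy above the separated molecules at ωB97M-V/def2-TZVP//B3LYP-D3(BJ)/def2-SVP in the gas phase.

Free energy is the next stop. Here I find a barrier of 18.1 kcal/mol in free energy (harmonic, 1 atm) above the separated molecules at ωB97M-V/def2-TZVP//B3LYP-D3(BJ)/def2-SVP in the gas phase.

Going from electronic energy to free energy (harmonic, 1 atm) at B3LYP-D3(BJ)/def2-SVP in the gas phase raises the barrier, counted from the separated molecules, by 12.9 kcal/mol.

I move on to the low modes. That rung holds a barrier of 18.8 kcal/mol in free energy (low modes after Grimme, 1 atm) above the separated molecules at ωB97M-V/def2-TZVP//B3LYP-D3(BJ)/def2-SVP in the gas phase.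

One choice remains. The standard state of a dissolved species is the reference concentration at which its free energy is quoted, and it takes the place of the reference pressure of a gas.

I now have a barrier of 16.2 kcal/mol in free energy (harmonic, 1 M) above the separated molecules at ωB97M-V/def2-TZVP//B3LYP-D3(BJ)/def2-SVP in the gas phase.

My final barrier is a barrier of 16.9 kcal/mol in free energy (low modes after Grimme, 1 M) above the separated molecules at ωB97M-V/def2-TZVP//B3LYP-D3(BJ)/def2-SVP in the gas phase.

Now I follow the step to its end.

The path has a -84.7 kcal/mol reaction energy in electronic energy between the minima at the two ends of the path at B3LYP-D3(BJ)/def2-SVP in the gas phase.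

It also has a -93.8 kcal/mol reaction energy in electronic energy between the minima at the two ends of the path at ωB97M-V/def2-TZVP//B3LYP-D3(BJ)/def2-SVP in the gas phase.

The two sides show a -100.2 kcal/mol reaction energy in electronic energy between the separate, relaxed molecules of the two sides at ωB97M-V/def2-TZVP//B3LYP-D3(BJ)/def2-SVP in the gas phase.

The blind forecast of -68.0 kcal/mol for the reaction energy in electronic energy between the separate, relaxed molecules of the two sides at ωB97M-V/def2-TZVP//B3LYP-D3(BJ)/def2-SVP in the gas phase came out 32.2 kcal/mol too high.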